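Which groups sit on the reacting atoms of `CC(=O)[C:8](=[CH2:2])[CH2:5][Se@@:6](C)=[O:7]>>CC(=O)[C:8]([CH2:2][O:7][Se:6]C)=[CH2:5]`? C8 carries an acetyl group and stands between two methylene carbons, C2 and C5. C5 is bonded to Se6, which bears a methyl group and a double bond to O7, and Se6 is drawn as a stereocentre. The step drawn here, read from left to right, is a [2,3]-sigmatropic rearrangement of an allylic sulfoxide or selenoxide (the Mislow-Evans type).

What are the two molecules? The reactant is an allylic selenoxide with its carbon-carbon double bond between C8 and C2. The product has a chain running from C2 through O7 to Se6, which ends in the methyl group, and a terminal methylene at C5. Its Se6 is drawn with no stereocentre.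

Which bonds change? C2-O7 forms and C5-Se6 breaks. C8-C5 rises to a double bond, C2-C8 drops to a single bond, and Se6-O7 drops to a single bond. At the saddle point the reacting atoms form a ring of five atoms.

Nothing was optimised in a solvent model: the gas-phase geometries are kept, and the energy in such a model is computed on them as they are; the barriers told here are electronic energies, all at B3LYP-D3(BJ)/def2-SVP; each barrier stands above the reactant at its lowest located minimum. This step's barrier stands at 8.6 kcal/mol in the gas phase and at 9.6 kcal/mol in a conductor-like polarizable continuum model of toluene: the change of medium shifts the barrier by +1.0 kcal/mol. Taking the 157 counted steps of the class together, eight of ten shifts lie from +1.0 kcal/mol to +1.8 kcal/mol, around a median of +1.5 kcal/mol; this step belongs to those counted and lies at the lower edge of that span. Turning to a further step of this class, the class's rule gives that step's barrier in the conductor-like model of toluene as the one in the gas phase plus 1.5 kcal/mol, the margin being 0.5 kcal/mol, the span's greatest distance from the median; the margin tells how well the one medium's barrier can stand in for the other's, nothing on the continuum model's accuracy. Carried out on this step, the rule gives 8.6 kcal/mol plus 1.5 kcal/mol, that is 10.1 kcal/mol, beside 9.6 kcal/mol computed in the conductor-like model of toluene, so that 0.5 kcal/mol lies between the two, inside the margin; had nothing been added, 1.0 kcal/mol would lie between the two.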